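On seeing the structures, the forecaster thought of a weak tertiary bond. I want the step in front of me before I follow that thought. Here it is as drawn: `C[C:7](C)(/[CH:6]=[CH:2]/c1ccccc1Cl)[S:1][C:5]#[N:9]>>C[C:7](C)=[CH:6][C@@H:2](c1ccccc1Cl)[N:9]=[C:5]=[S:1]`.

As drawn, from left to right, this step is a [3,3]-sigmatropic rearrangement of an allylic cyanate or thiocyanate to an isocyanate or isothiocyanate.

I read the atoms one at a time. S1 is bonded to C7. C7 carries two methyl groups. C5 joins S1 to N9. C6 joins C7 to C2, and C2 bears the ortho-chlorophenyl ring. Comparing the two sides settles the changes. N9-C2 forms and S1-C7 breaks. C7-C6 rises to a double bond. C6-C2 drops to a single bond. C5-S1 rises to a double bond. N9-C5 drops from a triple to a double bond. That is my map, and I commit to it.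

Now I walk the forecaster's path. The forecaster judged S1-C7 to be weak at this tertiary carbon. The forecaster reasoned that its cleavage would build positive character on a well-stabilised carbon. The forecaster inferred a dissociative geometry with S1-C7 already long and N9-C2 still extended. It also expected the ortho-chlorophenyl ring to stabilise partial charge at C2. Bond formation there would then need no great advance. The forecaster assumed that conversion of a thiocyanate into an isothiocyanate would be strongly downhill. A transition state on such a path should resemble the reactant more than the product. The forecaster concluded that the transition state would be early. It expected a barrier clearly below that of an unsubstituted allyl thiocyanate. It guessed a definite distance for N9-C2 and another for S1-C7.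

That ends the reasoning from structures. I turn to the calculation, and I fix my convention straight away. Energies are given in electronic energy at ωB97X-D/def2-TZVP//B3LYP-D3(BJ)/def2-SVP in the gas phase and a barrier is counted from the reactant at its lowest located minimum, unless something else is named.

How high is the climb? In the calculation, with the saddle point and the minima on both sides kept as optimised at B3LYP-D3(BJ)/def2-SVP, the barrier in electronic energy above the reactant at its lowest located minimum in the gas phase comes to 13.9 kcal/mol at B3LYP-D3(BJ)/def2-SVP, 22.6 kcal/mol at M06-2X/6-31G(d), 17.9 kcal/mol at PBE0-D3(BJ)/def2-SVP, 21.7 kcal/mol at ωB97X-D/def2-SVP and 22.2 kcal/mol at ωB97X-D/def2-TZVP. The blind forecast of 25.0 kcal/mol for the barrier in electronic energy above the reactant at its lowest located minimum at ωB97X-D/def2-TZVP//B3LYP-D3(BJ)/def2-SVP in the gas phase was 2.8 kcal/mol too high.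

Where does the path end? The computed step has a reaction energy that comes to -5.8 kcal/mol in electronic energy between the reactant and the product, each at its lowest located minimum at ωB97X-D/def2-TZVP//B3LYP-D3(BJ)/def2-SVP in the gas phase.

Next I go to the top of the climb. The optimised saddle point carries a single imaginary frequency of 165i cm-1. The reacting atoms form a ring of six atoms there. I take the new bond now. The saddle point has N9-C2 measuring 2.18 Å at the transition state. The forecast of 2.25 Å for N9-C2 was 0.07 Å too long, which counts as a hit. For scale, the calculation gives N9-C2 measuring 1.44 Å at the product end of the path.

I move to the bond that breaks. The path opens with S1-C7 measuring 1.92 Å at the reactant end of the path. At the saddle point the calculation has S1-C7 measuring 2.98 Å at the transition state. The forecast of 2.55 Å for S1-C7 was 0.43 Å too short.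

Which motion carries the molecule over the top? N9-C2 makes up 75% of the stretching of the two forming and breaking bonds in the imaginary mode, and S1-C7 makes up 25% of the stretching of the two forming and breaking bonds in the imaginary mode.

Distances are settled, so I go on to bonding. The bond orders are of Wiberg's kind, in the IAO basis and the charges are IAO charges, at B3LYP-D3(BJ)/def2-SVP. The saddle point shows N9-C2 with a bond order of 0.27 at the transition state and S1-C7 with a bond order of 0.13. The arm with the cyano carbon has C5-S1 with a bond order of 1.55 and N9-C5 with a bond order of 2.37. The allyl arm has C7-C6 with a bond order of 1.56 and C6-C2 with a bond order of 1.32.

I check two heteroatoms against themselves. For sulfur the pair is S1 with a charge of 0.18 e at the reactant end of the path and S1 with a charge of -0.11 e at the transition state. For nitrogen the pair is N9 with a charge of -0.23 e at the reactant end of the path and N9 with a charge of -0.34 e at the transition state.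

What is the sequence along the path? The path runs in two stages through a single transition state, with no minimum between them. Along the path S1-C7 changes before N9-C2.

How far has each bond come at the top? N9-C2 has covered 28% of the way to its product bond order at the transition state. S1-C7 has covered 85% of the way to its product bond order. S1-C7 is further along than N9-C2 at the transition state. On average the two forming and breaking bonds stand at 57% of their change in bond order at the transition state. The calculation assigns the saddle point a synchronicity of 0.50 at the transition state.

One question remains, the position of the transition state on the path. The blind forecast that the transition state would be early does not hold: the transition state is central.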